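`C[S@@:5](=[O:3])[C:7]1(c2c(F)c(F)c(F)c(F)c2F)CC[CH2:1]1`

Look at H1-O3, H1-C1 and C7-S5, the three bonds that have to be made or broken in `C[S@@:5](=[O:3])[C:7]1(c2c(F)c(F)c(F)c(F)c2F)CC[CH2:1]1>>C[S:5][OH:3].Fc1c(F)c(F)c([C:7]2=[CH:1]CC2)c(F)c1F`. The step drawn here, read from left to right, is a sulfoxide syn elimination. Which way does each one go? H1-O3 forms, while H1-C1 and C7-S5 break. What are you looking at in the reactant? It is a single molecule built on a cyclobutane ring of four carbons, and C7 and C1 are neighbours in that ring. C7 is a quaternary carbon: beyond its two ring bonds it carries the pentafluorophenyl group and the sulfur S5. C1 is a ring methylene, and H1 is one of its two hydrogens. S5 is a stereocentre as drawn, and it bears a methyl group, a double bond to the oxygen O3, and C7. Where does H1 go? It passes from C1 to O3, the oxygen on the sulfur attached to the neighbouring ring carbon. What is new in the products? The one molecule has become two. The first is a sulfenic acid: S5-O3 drops to a single bond, S5 now bears the methyl group and O3, and O3 bears the former H1. The second is a cyclobutene: C1-C7 rises to a double bond, C7 bears the pentafluorophenyl group and no sulfur, and C1 bears a single hydrogen. Counted from the reactant at its lowest located minimum: electronic energies, gas phase, geometries from B3LYP-D3(BJ)/def2-SVP throughout. From B3LYP-D3(BJ)/def2-SVP to ωB97M-V/def2-TZVP this step's barrier goes from 23.5 kcal/mol to 38.0 kcal/mol: by +14.5 kcal/mol. For that change the class's median is +12.1 kcal/mol over 121 steps computed alike; eight of ten lie between +10.0 kcal/mol and +14.5 kcal/mol; this step lies at the upper edge of that span. Take the barrier at B3LYP-D3(BJ)/def2-SVP of a next step computed alike and add the median of its class; the barrier at ωB97M-V/def2-TZVP should lie within 2.4 kcal/mol of that: of the steps counted, eight of ten or more bear that out. Taken as it is, this step's barrier at B3LYP-D3(BJ)/def2-SVP misses the one at ωB97M-V/def2-TZVP by 14.5 kcal/mol; once the median is added the distance is 2.4 kcal/mol (the sum: 35.6 kcal/mol): within the allowance. This step is one of the 121 steps counted.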